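`c1ccccc1-c1c(C#N)c(n[c:9]([n:1]1)[NH:4][C:5](=[O:8])[c:7]1[o:3]cc[cH:2]1)-c1ccccc1`

Begin with the rings, and count them as you go. A central pyrimidine ring holds a phenyl ring on each side of a nitrile group, and across from that nitrile its carbon C9 bears a nitrogen, N4, which leads through a carbonyl carbon, C5, to a furan ring at C7. Here is the molecule: `c1ccccc1-c1c(C#N)c(n[c:9]([n:1]1)[NH:4][C:5](=[O:8])[c:7]1[o:3]cc[cH:2]1)-c1ccccc1`.

What moves? The motion is a rotation about the carbon-nitrogen bond in an N-aryl amide. Put your finger on C5-N4 and look along it. At the front, C5 carries O8 and the furan, whose ring oxygen O3 is bonded to C7. At the back, N4 carries H4 and the whole pyrimidine through C9. Those are the groups that swing past one another as you turn the bond. The source of the energies and structures is the neural network potential OrbMol v2.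

Now put your questions to the drawing, which gives you the connections and leaves the shape open. Which neighbour of N4 faces O8 at each end of the turn? Where do the groups stand at the top of the climb? Does N4 stay in one plane with its neighbours? Does the turning bond stretch? Does the furan stay in line with the carbonyl? Does H4 keep company with O3? And what does the whole turn cost?

Take the neighbours first. In the first minimum C9 stands on the side of O8, and in the second minimum H4 does. At the transition state C9 and H4 straddle the carbonyl plane and lean away from O8. Read the turn in its angles. The dihedral angle O8-C5-N4-H4 runs from about -175° in the first minimum to 116° in the transition state and to about 15° in the second minimum. The torsion angle O8-C5-N4-C9 is about 5° in the first minimum, -96° in the transition state and about -145° in the second minimum.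

Then look at N4 itself. The total of the bond angles around N4 goes from 360° in the first minimum to about 350° in the transition state and to 358° in the second minimum. The tilt about C9-N4, counted from flat, moves from about 15° through about 15° at the saddle to about 10°.

What about the bonds? C5-N4 moves from 1.39 Å through 1.44 Å at the saddle point to 1.39 Å. C5-O8 reads 1.20 Å at the transition state, against 1.21 Å in the first minimum and 1.21 Å in the second minimum.

And the furan? The departure from flat about C5-C7 is about 0° in the first minimum, about 0° at the saddle and about 20° in the second minimum. Watch H4 against the ring oxygen O3. At the saddle point H4···O3 is 2.8 Å; it is 2.2 Å in the first minimum and 3.7 Å in the second minimum. OrbMol v2 was built to copy ωB97M-V with def2-TZVPD.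

That leaves your last question, the cost. Counting starts at the starting form, with gas-phase electronic energy, where nothing else is named. The turn crosses a saddle point 9.1 kcal/mol above the start in electronic energy and carries a free energy barrier of 9.0 kcal/mol at 298 K and one atmosphere (low modes treated after Grimme). The barrier rests on a single starting conformer.

Now set the ends of the turn side by side. End minus start is 0.9 kcal/mol in electronic energy, too little to call one the lower. The free energy of the step at 298 K comes to 1.2 kcal/mol. Only one of the two paths over the top was computed.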